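`COc1ccc([C:3]#[N+:6][O-:8])cc1.N#C[C:2]#[C:1]C#N`

What happens to this cycloaddition when the 4-methoxyphenyl group on C3 is swapped for a 3-chlorophenyl group?

Let us begin with the drawing, and take it slowly: `COc1ccc([C:3]#[N+:6][O-:8])cc1.N#C[C:2]#[C:1]C#N>>COc1ccc(-[c:3]2[n:6][o:8][c:1](C#N)[c:2]2C#N)cc1`. C3 is the carbon end of the nitrile oxide and carries the aryl ring. N6 bears the formal positive charge and O8 the formal negative one. The alkyne `N#C[C:2]#[C:1]C#N` serves in both members, and each of its carbons, C1 and C2, carries a cyano group. Two bonds form, C3-C2 and O8-C1, and a ring of five atoms closes. On the left, C3-N6 and C2-C1 are drawn as triple bonds; on the right, each lies in the new ring.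

Now the change. The other member starts from `[O-:8][N+:6]#[C:3]c1cccc(Cl)c1`. The aryl ring sits on C3, an atom that gains a bond. The methoxy group stands para to that link, and the chlorine stands meta to it.

What might one say from these structures alone? The forecaster reasoned that the nitrile oxide would act as the nucleophile and the alkyne as the electrophile. It expected the methoxy group to push electron density through the ring towards C3. The chlorine, it thought, would only withdraw electron density and make the dipole a poorer partner. The forecaster concluded that the 4-methoxyphenyl member would have the lower barrier, and it judged that the ring would weaken the effect.

For the energies, unless the sentence names something else, read every energy as electronic energy at ωB97M-V/def2-TZVP on geometries from B3LYP-D3(BJ)/def2-SVP in the gas phase and every barrier as measured from the separated molecules. On the order of the two members, the blind forecast that the 4-methoxyphenyl member would have the lower barrier holds: the barrier in electronic energy above the separated molecules at ωB97M-V/def2-TZVP//B3LYP-D3(BJ)/def2-SVP in the gas phase for the 3-chlorophenyl member, 10.6 kcal/mol, is higher than that for the 4-methoxyphenyl member, 8.5 kcal/mol. In the calculation, the barrier in electronic energy above the separated molecules at ωB97M-V/def2-TZVP//B3LYP-D3(BJ)/def2-SVP in the gas phase of the 3-chlorophenyl member lies 2.1 kcal/mol above that of the 4-methoxyphenyl member. The blind forecast of 1.3 kcal/mol for the gap by which the 4-methoxyphenyl member would lie below the other, both barriers taken in electronic energy above the separated molecules at ωB97M-V/def2-TZVP//B3LYP-D3(BJ)/def2-SVP in the gas phase, came out 0.8 kcal/mol too small, which counts as a hit.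

Next we can look inside each transition state. For this part, charges are IAO charges and bond orders are Wiberg bond orders in the IAO basis, at B3LYP-D3(BJ)/def2-SVP. The bond to ask about now is C3-C2, at the atom that carries the aryl ring, and then O8-C1, at the other end of the dipole. Setting the two members side by side, the two members are about the same in the share of its change in bond order that C3-C2 has made, the share of its change in bond order that O8-C1 has made, the charge on C3, the charge on O8, the charge on C2 and the charge on C1, all at the transition state. Within the 4-methoxyphenyl member, O8-C1 and C3-C2 are about equally far along at the transition state of the 4-methoxyphenyl member. As for the place on the path, the transition state is early in both members.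

At the product end of the step, the reaction energy in electronic energy between the separate, relaxed molecules of the two sides at ωB97M-V/def2-TZVP//B3LYP-D3(BJ)/def2-SVP in the gas phase for the 4-methoxyphenyl member, -83.0 kcal/mol, and that for the 3-chlorophenyl member, -82.4 kcal/mol, are about the same. Finally, for the method behind the geometries, the barrier in electronic energy above the separated molecules at B3LYP-D3(BJ)/def2-SVP in the gas phase for the 4-methoxyphenyl member, 6.3 kcal/mol, is lower than that for the 3-chlorophenyl member, 8.4 kcal/mol.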